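In `[CH3:4][OH:3].CCC[N:2]=[C:9](C)C>>[CH2:4]=[O:3].CCC[NH:2][CH:9](C)C`, the bonds H4-C9 and H3-N2 have to be made, and H4-C4 and O3-H3 have to be broken. The step drawn here, read from left to right, is an uncatalysed transfer of two hydrogens from an alcohol to an imine. The alcohol is methanol, `[CH3:4][OH:3]`, in which C4 carries three hydrogens, H4 among them, and O3 carries H3. The imine `CCC[N:2]=[C:9](C)C` has its double bond between N2 and C9; N2 bears a propyl chain, C9 bears two methyl groups, and neither atom carries a hydrogen. H3 passes from O3 to N2, and H4 passes from C4 to C9. C4-O3 rises to a double bond, and C9-N2 drops to a single bond. The products are formaldehyde, `[CH2:4]=[O:3]`, with two hydrogens on C4, and the amine `CCC[NH:2][CH:9](C)C`, in which N2 holds the former H3, the propyl chain and an isopropyl group. The level is B3LYP-D3(BJ)/def2-SVP throughout, and the kind of energy is electronic; every barrier is taken from the separated molecules; the geometries are those optimised in the gas phase, and a solvent model enters by single-point energies on them. For this step the calculation gives a barrier of 17.8 kcal/mol in the gas phase and of 18.8 kcal/mol in a conductor-like polarizable continuum model of acetonitrile: a change of +1.0 kcal/mol. Across the 167 steps counted in this class, the shifts centre on a median of +1.3 kcal/mol, with eight of ten inside +0.6 kcal/mol to +1.9 kcal/mol; this step is one of the counted; it lies within that span. For a further step that belongs to this class, add 1.3 kcal/mol to its barrier in the gas phase to estimate the one in the conductor-like model of acetonitrile, plus or minus 0.7 kcal/mol, the farthest that the span runs from its median; such a margin leaves the continuum model's own error aside; more than half of the median shift is margin here (0.7 kcal/mol of 1.3 kcal/mol): the direction carries to a further step, the size much less so. This step's barrier by the rule is 17.8 kcal/mol plus 1.3 kcal/mol, which is 19.1 kcal/mol; the calculation in the conductor-like model of acetonitrile gives 18.8 kcal/mol, a distance of 0.3 kcal/mol, inside the margin; the barrier in the gas phase, left as it is, lies 1.0 kcal/mol from the value computed in the conductor-like model of acetonitrile. This step's gas-phase barrier is better taken from ωB97M-V/def2-TZVP, which on the same geometries gives 28.6 kcal/mol.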